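`[CH:1]#[N+:8][CH2-:7].COC(=O)[CH:6]=[C:2](C)C`

C1-C2 and C7-C6 are the two bonds to make, and the labels on them come from this drawing: `[CH:1]#[N+:8][CH2-:7].COC(=O)[CH:6]=[C:2](C)C>>COC(=O)[C@@H:6]1[CH2:7][N:8]=[CH:1][C:2]1(C)C`. As drawn, from left to right, this step is a 1,3-dipolar cycloaddition of a nitrile ylide to an alkene.

Start with the three-atom partner, `[CH:1]#[N+:8][CH2-:7]`. Its heavy atoms form a short chain. C1 is a terminal carbon carrying one hydrogen, tied by a triple bond to N8. N8 carries the formal positive charge and has a single bond to C7. C7 is a methylene end with the formal negative charge. The two ends of this chain, C1 and C7, are the atoms that take on new partners.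

The other molecule, `COC(=O)[CH:6]=[C:2](C)C`, is a methyl ester of an unsaturated acid. Its carbon-carbon double bond runs between C6 and C2. C6 carries one hydrogen and the ester group, with the carbonyl carbon attached directly. C2 carries two methyl groups and no hydrogen. The labels fix the pairing: C1 joins C2, the alkene carbon with the two methyl groups, and C7 joins C6, the alkene carbon with the ester.

The C2-C6 double bond drops to a single bond. The triple bond between the terminal carbon and the nitrogen ends up as a double bond. No bond breaks outright on this drawing, and every atom of both molecules stays in the product.

The product, `COC(=O)[C@@H:6]1[CH2:7][N:8]=[CH:1][C:2]1(C)C`, is neutral and holds a new five-membered ring of C1, C2, C6, C7 and N8. In that ring C2 is a carbon with two methyl groups and no hydrogen, C6 is a stereocentre with its hydrogen and the ester group, and C1 keeps its hydrogen and has a double bond to N8.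

The geometries come from B3LYP-D3(BJ)/def2-SVP; the barriers, electronic energies in the gas phase, count from the separated molecules. This step's barrier is 5.2 kcal/mol at M06-2X/def2-TZVP and 5.1 kcal/mol at ωB97M-V/def2-TZVP: it moves by -0.1 kcal/mol. Among the 102 steps of its class computed alike the median move is -0.2 kcal/mol; between -0.5 kcal/mol and +0.1 kcal/mol lie eight of ten: this step lies inside that span. The class's median move, -0.2 kcal/mol, is small: what counts on a next step of this class computed alike is the allowance: the barrier at M06-2X/def2-TZVP with the median added came within 0.3 kcal/mol of the barrier at ωB97M-V/def2-TZVP in eight of ten or more of these steps. On this step itself 5.2 kcal/mol with the median added gives 5.0 kcal/mol, 0.1 kcal/mol from the 5.1 kcal/mol at ωB97M-V/def2-TZVP: within that allowance.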